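A: On seeing `C[C:9](O)([C:7]#N)[C:3](O)=[O:1]` beside `C/[C:9](O)=[C:3](/O)[O:1][C:7]#N`, the forecaster thought of a shift of the cyano group from C9 to the carbonyl oxygen O1, across the carbon C3 that lies between them.

B: What do the drawings alone say?

A: C9-C7 breaks and C7-O1 forms. C9-C3 rises to a double bond and C3-O1 drops to a single bond. The atoms C9, C3, O1 and C7 are the ones that react.

B: And how did the forecaster get from there to a barrier?

A: The forecaster judged the cyano group a good migrating group. The forecaster reasoned that the two hydroxyl groups would help through donation from their oxygen lone pairs. Against that, it reasoned that a four-centre shift with separated charge and no solvent around it should be costly.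

B: Where on the path did it put the saddle point?

A: The forecaster reasoned that the reactant's strong carbonyl bond and its carbon-carbon bond to the cyano carbon would be traded for weaker bonding. The transition state should therefore come late and look like the product.

B: And the two partial bonds?

A: Both were expected to be long, and the breaking bond was expected to be the longer of the two. The forecaster pictured a partly ionic cyano group on its way across.

B: Then to the optimised saddle point. What does its ring look like?

A: The reacting atoms form a ring of four atoms, and the structure has a single imaginary frequency of 730i cm-1. For the new bond to oxygen the calculation finds a C7-O1 distance of 1.49 Å at the transition state. The forecast of 1.90 Å for C7-O1 was 0.41 Å too long.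

B: For scale, where does that bond end up?

A: The optimised product has a C7-O1 distance of 1.29 Å at the product end of the path.

B: Now the bond that is given up.

A: It starts with a C9-C7 distance of 1.49 Å at the reactant end of the path, and the saddle point shows a C9-C7 distance of 1.93 Å at the transition state. On that distance, the forecast of 2.10 Å for C9-C7 was 0.17 Å too long.

B: How far have the bonds come in terms of bond order?

A: A definition is needed here: by bond order is meant the Wiberg bond order in the IAO basis, by charge the IAO charge, at B3LYP-D3(BJ)/def2-SVP. Then C7-O1 has made 65% of its change in bond order at the transition state, and C9-C7 has made 56% of its change in bond order. The two forming and breaking bonds have made 61% of their change in bond order on average. As to the place of the saddle point on the path, the blind forecast that the transition state would be late holds: the transition state is late.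

B: Does the change run in separate phases?

A: Along the path the bonds change in one stage, with a synchronicity of 0.93 at the transition state.

B: That leaves the energies. What is the convention?

A: Throughout, unless something else is named, an energy here is an electronic energy at M06-2X/def2-TZVP on geometries from B3LYP-D3(BJ)/def2-SVP in the gas phase, and a barrier is counted from the minimum at the reactant end of the path. The two ends of the path are separated by a reaction energy of 39.0 kcal/mol in electronic energy between the minima at the two ends of the path at M06-2X/def2-TZVP//B3LYP-D3(BJ)/def2-SVP in the gas phase.

B: And the height of the saddle point?

A: The geometry level itself has an 88.4 kcal/mol barrier in electronic energy above the minimum at the reactant end of the path at B3LYP-D3(BJ)/def2-SVP in the gas phase. A second functional yields a 90.8 kcal/mol barrier in electronic energy above the minimum at the reactant end of the path at ωB97M-V/def2-TZVP//B3LYP-D3(BJ)/def2-SVP in the gas phase. The reference value is a 90.9 kcal/mol barrier in electronic energy above the minimum at the reactant end of the path at M06-2X/def2-TZVP//B3LYP-D3(BJ)/def2-SVP in the gas phase.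

B: Against the forecast?

A: The blind forecast of 45.0 kcal/mol for the barrier in electronic energy above the minimum at the reactant end of the path at M06-2X/def2-TZVP//B3LYP-D3(BJ)/def2-SVP in the gas phase was 45.9 kcal/mol too low.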